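The step `[CH2:1]=[CH:9][CH:6]=[CH2:8].c1coc(C[CH:7]=[O:3])c1>>c1coc(C[C@@H:7]2[CH2:1][CH:9]=[CH:6][CH2:8][O:3]2)c1` starts from two separate molecules. In `[CH2:1]=[CH:9][CH:6]=[CH2:8]` the reacting ends C1 and C8 are methylene groups, each bonded to an inner carbon, C9 and C6, and these two inner carbons are bonded to each other. In `[O:3]=[CH:7]Cc1ccco1` the aldehyde carbon C7 is double-bonded to O3 and carries one hydrogen and a methylene group. That methylene group joins a furan ring at a ring carbon next to the ring oxygen. C1-C7 is a new bond, and so is C8-O3. C9-C6 rises to a double bond. C1-C9, C6-C8 and C7-O3 each drop to a single bond. The product `C1=CC[C@@H](Cc2ccco2)OC1` has a six-membered ring that holds one oxygen.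

The step drawn here, read from left to right, is a hetero-Diels-Alder reaction of a diene with a heterodienophile.

From the structures one would expect the aldehyde to be a poorer partner for this diene than an activated alkene. The forecaster reasoned that the orbital match was only moderate. The forecaster thought that no Lewis acid was there to polarize the carbonyl. The furan-bearing substituent should add a little electron density at the carbonyl carbon, which would not help. A barrier toward the upper end for thermal cycloadditions would be the outcome. The forecaster reasoned that trading pi bonds for sigma bonds made the step favourable. The forecaster judged that sacrificing a strong carbonyl pi bond would leave a driving force smaller than in an all-carbon cycloaddition. A moderately exothermic step should result.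

Unless something else is named, barriers are counted from the separated molecules and given in electronic energy, in the gas phase, at ωB97M-V/def2-TZVP//B3LYP-D3(BJ)/def2-SVP. At the saddle point the reacting atoms form a ring of six atoms, in an endo arrangement. For this structure the calculation gives a 23.2 kcal/mol barrier at ωB97M-V/def2-TZVP//B3LYP-D3(BJ)/def2-SVP in the gas phase, in electronic energy, above the separated molecules. As to the height of the saddle point, the blind forecast of 28.0 kcal/mol for the barrier in electronic energy above the separated molecules at ωB97M-V/def2-TZVP//B3LYP-D3(BJ)/def2-SVP in the gas phase turned out 4.8 kcal/mol too high.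

The same saddle point carries other numbers in other kinds of energy. Zero-point energy is the vibrational energy that a molecule keeps even in its lowest vibrational state. With this term included, the calculation arrives at a 25.7 kcal/mol barrier at ωB97M-V/def2-TZVP//B3LYP-D3(BJ)/def2-SVP in the gas phase, in electronic energy with zero-point energy, above the separated molecules. Enthalpy comes next, with a 24.6 kcal/mol barrier at ωB97M-V/def2-TZVP//B3LYP-D3(BJ)/def2-SVP in the gas phase, in enthalpy, above the separated molecules. The free energy brings a 38.6 kcal/mol barrier at ωB97M-V/def2-TZVP//B3LYP-D3(BJ)/def2-SVP in the gas phase, in free energy (harmonic, 1 atm), above the separated molecules. A different treatment of the low modes gives a 39.1 kcal/mol barrier at ωB97M-V/def2-TZVP//B3LYP-D3(BJ)/def2-SVP in the gas phase, in free energy (low modes after Grimme, 1 atm), above the separated molecules. The other standard state yields a 36.7 kcal/mol barrier at ωB97M-V/def2-TZVP//B3LYP-D3(BJ)/def2-SVP in the gas phase, in free energy (harmonic, 1 M), above the separated molecules. Both changes applied at once give a 37.2 kcal/mol barrier at ωB97M-V/def2-TZVP//B3LYP-D3(BJ)/def2-SVP in the gas phase, in free energy (low modes after Grimme, 1 M), above the separated molecules.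

The structures can also stay as they are while the method changes. Keeping the structures of the saddle point and of the minima on both sides as B3LYP-D3(BJ)/def2-SVP gave them, the barrier in electronic energy above the separated molecules in the gas phase is 18.3 kcal/mol at B3LYP-D3(BJ)/def2-SVP, 21.7 kcal/mol at M06-2X/6-311+G(d,p), 24.4 kcal/mol at ωB97X-D/def2-TZVP and 23.2 kcal/mol at ωB97M-V/def2-TZVP. Measured against the level of the geometry, going from B3LYP-D3(BJ)/def2-SVP to M06-2X/6-311+G(d,p)//B3LYP-D3(BJ)/def2-SVP, in electronic energy in the gas phase, raises the barrier, counted from the separated molecules, by 3.4 kcal/mol. Likewise, going from B3LYP-D3(BJ)/def2-SVP to ωB97X-D/def2-TZVP//B3LYP-D3(BJ)/def2-SVP, in electronic energy in the gas phase, raises the barrier, counted from the separated molecules, by 6.1 kcal/mol.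

The step leads on to the product. The path ends with a reaction energy of -25.3 kcal/mol at ωB97M-V/def2-TZVP//B3LYP-D3(BJ)/def2-SVP in the gas phase, in electronic energy, between the minima at the two ends of the path. The geometry's own level has a reaction energy of -23.9 kcal/mol at B3LYP-D3(BJ)/def2-SVP in the gas phase, in electronic energy, between the minima at the two ends of the path. The calculation also yields a reaction energy of -29.4 kcal/mol at ωB97M-V/def2-TZVP//B3LYP-D3(BJ)/def2-SVP in the gas phase, in electronic energy, between the separate, relaxed molecules of the two sides. The blind forecast of -18.0 kcal/mol for the reaction energy in electronic energy between the separate, relaxed molecules of the two sides at ωB97M-V/def2-TZVP//B3LYP-D3(BJ)/def2-SVP in the gas phase turned out 11.4 kcal/mol too high.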